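What happens to the atoms of this tetrazole as the step runs, how far along the path does its saddle point come, and does this step go with the others of its class?

Let us begin at the reactant end of the path, where no bond has started to change, and write the whole step down: `CC(=O)c1cccc(-[n:7]2[n:3][n:6][c:9](C)[n:1]2)c1>>CC(=O)c1cccc([N-:7][N+:1]#[C:9]C)c1.[N:3]#[N:6]`.

The step drawn here, read from left to right, is a loss of dinitrogen from a 2,5-disubstituted tetrazole to a nitrile imine.

Take the left side of the arrow and read it atom by atom. The molecule there, `CC(=O)c1cccc(-[n:7]2[n:3][n:6][c:9](C)[n:1]2)c1`, is a benzene ring carrying an acetyl group and a tetrazole ring, and these two groups stand meta to each other, with one ring carbon between their points of attachment. The tetrazole is a five-membered ring of four nitrogens and one carbon. Walk round it from the nitrogen that carries the benzene ring. That atom is N7, and its neighbours in the tetrazole are N3 and N1. N3 is joined to N6, N6 to C9, and C9 to N1. C9 is the one carbon of the tetrazole, and it carries a methyl group. N1, N3 and N6 carry no group at all.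

Now the right side of the arrow, where two molecules stand. One is `[N:3]#[N:6]`, dinitrogen, built from N3 and N6. The other is `C[C:9]#[N+:1][N-:7]c1cccc(C(C)=O)c1`, the nitrile imine, which keeps the substituted benzene ring on N7 and the methyl group on C9. Its atoms N7, N1 and C9 make a chain in that order, with a negative formal charge drawn on N7 and a positive one on N1.

To get from left to right, two bonds of the tetrazole break: C9-N6 breaks, and N7-N3 breaks. These two bonds stand on either side of the pair N3 and N6, and that pair leaves as one molecule. No bond forms between atoms that were apart in the reactant. Two connections stay in place while their drawing changes: C9-N1 stands as a triple bond in the nitrile imine, and N3-N6 is the triple bond of dinitrogen. Of the atoms on the breaking bonds, C9 bears the methyl group and N7 bears the substituted benzene ring, while N3 and N6 bear nothing. The acetyl group sits on the benzene ring, on none of the reacting atoms.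

Energies are electronic, at B3LYP-D3(BJ)/def2-SVP in the gas phase, counted from the minimum at the reactant end of the path; how far a bond has come means the share made of its change in Wiberg bond order between the path's two ends.

The step has a barrier of 38.1 kcal/mol and a reaction energy of +16.6 kcal/mol.

At the saddle point C9-N6 measures 1.77 Å (bond order 0.54) and N7-N3 measures 2.19 Å (bond order 0.31).

On the mean the two breaking bonds have come 67% of their way at the saddle point; the 74 steps of its class computed alike show a median of 68%, eight of ten between 67% and 71%: this step lies at the lower edge of that span.

Up to a reaction energy of +20.4 kcal/mol, their median, these steps make up the less uphill half, with saddle points at a median of 68%; the other half at 69%: in this class the two halves do not part clearly; this step is of the less uphill half.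

Beside two other classes computed alike, from the most downhill on, each with its median reaction energy and the median of how far the bonds have come at its saddle points: a loss of carbon dioxide from a dioxazolone to an isocyanate (the Lossen type), 65 steps: -46.0 kcal/mol, 45%; a rearrangement of an isocyanide to a nitrile, 195 steps: -19.3 kcal/mol, 61%; this step's class, 74 steps: +20.4 kcal/mol, 68%.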